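`COC(=O)[C:2]1=[C:1](C(=O)OC)[CH2:5][C:4](=O)[O:3][CH2:7]1`

A methyl ester group sits on each of the two alkene carbons of the ring, C1 and C2, in the reaction as drawn: `COC(=O)[C:2]1=[C:1](C(=O)OC)[CH2:5][C:4](=O)[O:3][CH2:7]1>>COC(=O)[C:2]([C:1](C(=O)OC)=[CH2:5])=[CH2:7].O=[C:4]=[O:3]`. As drawn, from left to right, this step is a retro-hetero-Diels-Alder loss of carbon dioxide from a 3,6-dihydro-2-pyranone to a diene. The reactant is a six-membered ring of five carbons and one oxygen. Going round it from the alkene, C1 is joined to the methylene carbon C5, C5 to the carbonyl carbon C4, C4 to the ring oxygen O3, O3 to the methylene carbon C7, and C7 back to C2. C1 and C2 carry the ring double bond, and each bears its ester group. C4 holds a second oxygen, outside the ring, by a double bond. Both methylene carbons carry two hydrogens and stand next to an alkene carbon; C5 has the carbonyl carbon as its other ring neighbour, C7 the ring oxygen. Two bonds break: C5-C4 and C7-O3. Both lie in the ring, one on each side of the C4-O3 unit, and each ties a methylene carbon to that unit. The remaining changes are changes of bond order: C5-C1 and C2-C7 each rise to a double bond, O3-C4 rises to a double bond, and C1-C2 drops to a single bond. The products are carbon dioxide, `O=[C:4]=[O:3]`, in which C4 now bears two double-bonded oxygens, and the open-chain diene `[CH2:5]=[C:1]([C:2](=[CH2:7])C(=O)OC)C(=O)OC`, in which C5 and C7 are methylene ends and the single bond C1-C2 links two carbons that each bear an ester group. Geometries from B3LYP-D3(BJ)/def2-SVP; on them electronic energies in the gas phase, barriers from the reactant at its lowest located minimum. The barrier of this step: 47.0 kcal/mol at M06-2X/def2-TZVP; 45.6 kcal/mol at ωB97M-V/def2-TZVP; the move, -1.4 kcal/mol. The 476 steps of its class computed alike show -1.4 kcal/mol in the median for that change, eight of ten between -1.8 kcal/mol and -0.9 kcal/mol: this step lies inside that span. What to allow for on a next step of this class computed alike: 0.5 kcal/mol around the barrier at M06-2X/def2-TZVP with the class's median added, as in eight of ten or more of these steps. Held against this step: the sum, 45.6 kcal/mol, lies 0.0 kcal/mol from the barrier at ωB97M-V/def2-TZVP, 45.6 kcal/mol: inside the allowance.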